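Let us put the step on the board: `c1ccc([N+:7](=[CH2:8])[O-:3])cc1.COC(=O)C[C:9]#[CH:1]>>COC(=O)C[C:9]1=[CH:1][O:3][N:7](c2ccccc2)[CH2:8]1`. On the left, a phenyl ring sits on N7, which carries the positive charge. O3 sits on the same nitrogen and carries the negative charge, and C8 is a methylene end, double-bonded to N7. In the partner, C1 is the terminal carbon of the triple bond and keeps its hydrogen, while C9 bears a methylene that leads on to the methyl ester group.

As drawn, from left to right, this step is a 1,3-dipolar cycloaddition of a nitrone to an alkyne.

Two bonds form: C8-C9 and O3-C1. C8-N7 drops to a single bond. C9-C1 is triple on the left and double on the right. The product carries a five-membered ring, with the phenyl ring still on its nitrogen.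

So what do we mean when we say "the barrier" of this step? How high is the saddle point? From which starting point do we count it? And how far does the number move when the structures stay fixed and the method changes?

So that we all mean the same thing, unless the sentence names something else, read every energy as electronic energy at ωB97M-V/def2-TZVP on geometries from B3LYP-D3(BJ)/def2-SVP in the gas phase and every barrier as measured from the separated molecules. On that footing the calculation finds an 8.1 kcal/mol barrier above the separated molecules, in electronic energy at ωB97M-V/def2-TZVP//B3LYP-D3(BJ)/def2-SVP in the gas phase.

The two partners also form a complex, and that minimum is a starting point of its own. The same saddle point also carries a 16.5 kcal/mol barrier above the complex of the two partners, in electronic energy at ωB97M-V/def2-TZVP//B3LYP-D3(BJ)/def2-SVP in the gas phase.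

How far apart do the two zeros lie for the method that made the geometries? Counted from the complex of the two partners the barrier in electronic energy at B3LYP-D3(BJ)/def2-SVP in the gas phase is 10.6 kcal/mol higher than counted from the separated molecules. Keep basis-set superposition in mind: with a double-zeta basis, partners that sit close use each other's basis functions, so the complex and the saddle point both come out a few kcal/mol too low relative to the separated molecules.

Now we return to the separated molecules as our zero and change only the method. Keeping the structures of the saddle point and of the minima on both sides as B3LYP-D3(BJ)/def2-SVP gave them, the barrier in electronic energy above the separated molecules in the gas phase is 2.4 kcal/mol at B3LYP-D3(BJ)/def2-SVP, 12.1 kcal/mol at B3LYP/6-31G(d), 9.6 kcal/mol at M06-2X/def2-TZVP, 5.3 kcal/mol at ωB97X-D/def2-SVP and 8.1 kcal/mol at ωB97M-V/def2-TZVP.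

Let us take the shifts one method at a time. With B3LYP-D3(BJ)/def2-SVP as the reference, B3LYP/6-31G(d)//B3LYP-D3(BJ)/def2-SVP gives a barrier, counted from the separated molecules, that is 9.7 kcal/mol higher, in electronic energy in the gas phase. Next, with B3LYP-D3(BJ)/def2-SVP as the reference, M06-2X/def2-TZVP//B3LYP-D3(BJ)/def2-SVP gives a barrier, counted from the separated molecules, that is 7.2 kcal/mol higher, in electronic energy in the gas phase. Finally, with B3LYP-D3(BJ)/def2-SVP as the reference, ωB97X-D/def2-SVP//B3LYP-D3(BJ)/def2-SVP gives a barrier, counted from the separated molecules, that is 2.9 kcal/mol higher, in electronic energy in the gas phase.

Where does the step lead? We note a -45.7 kcal/mol reaction energy between the minima at the two ends of the path, in electronic energy at ωB97M-V/def2-TZVP//B3LYP-D3(BJ)/def2-SVP in the gas phase. We also note a -45.6 kcal/mol reaction energy between the minima at the two ends of the path, in electronic energy at B3LYP-D3(BJ)/def2-SVP in the gas phase.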